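`C[C:3](=O)[CH:7](C)[N:8]=[O:6]`

Three atoms carry the forming and breaking bonds at the saddle point: C3, C7 and N8, closed into a ring of three. To see where that ring comes from, look at the starting material `C[C:3](=O)[CH:7](C)[N:8]=[O:6]`. C7 is a carbon bearing a hydrogen and a methyl group, and it holds two further neighbours: the acetyl carbon C3 and the nitroso nitrogen N8, which is double-bonded to O6. In the product `C[C:3](=O)/[N+:8]([O-:6])=[CH:7]/C` the acetyl group sits on nitrogen. So the acetyl carbon walks from C7 to the atom next door. C3-N8 forms and C7-C3 breaks. As drawn, C7-N8 rises to a double bond and N8-O6 drops to a single bond, leaving a formal positive charge on N8 and a formal negative charge on O6.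

As someone who makes molecules, I read this as a shift of an acyl group between two adjacent atoms, and what I want to know is the height of the climb. The geometries come from B3LYP-D3(BJ)/def2-SVP; the other levels are single points on the saddle point and the minima on both sides as found there. Before any energy, the convention: barriers are counted from the minimum at the reactant end of the path; unless something else is named they are given in electronic energy, in the gas phase, at B3LYP-D3(BJ)/def2-SVP.

How much does the barrier move when the level is changed? Which way does each change go?

Start with the closest relative by name. In the calculation, set against B3LYP-D3(BJ)/def2-SVP, B3LYP/def2-SVP//B3LYP-D3(BJ)/def2-SVP moves the barrier, counted from the minimum at the reactant end of the path, by 0.4 kcal/mol, which counts as about the same, both in electronic energy in the gas phase. Next, a change of both name and basis set: set against B3LYP-D3(BJ)/def2-SVP, M06-2X/def2-TZVP//B3LYP-D3(BJ)/def2-SVP raises the barrier, counted from the minimum at the reactant end of the path, by 2.3 kcal/mol, both in electronic energy in the gas phase. For the remaining level, set against B3LYP-D3(BJ)/def2-SVP, ωB97M-V/def2-TZVP//B3LYP-D3(BJ)/def2-SVP raises the barrier, counted from the minimum at the reactant end of the path, by 3.4 kcal/mol, both in electronic energy in the gas phase.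

Now the heights themselves, in the same order. According to the calculation, the barrier in electronic energy above the minimum at the reactant end of the path in the gas phase, always with the saddle point and the minima on both sides as optimised at B3LYP-D3(BJ)/def2-SVP, comes to 30.3 kcal/mol at B3LYP-D3(BJ)/def2-SVP, 29.8 kcal/mol at B3LYP/def2-SVP, 32.6 kcal/mol at M06-2X/def2-TZVP and 33.6 kcal/mol at ωB97M-V/def2-TZVP.

What of the energy between the two ends of the path? The geometry's own level gives a reaction energy of -4.9 kcal/mol in electronic energy between the minima at the two ends of the path at B3LYP-D3(BJ)/def2-SVP in the gas phase. Its relative by name gives a reaction energy of -5.4 kcal/mol in electronic energy between the minima at the two ends of the path at B3LYP/def2-SVP//B3LYP-D3(BJ)/def2-SVP in the gas phase. Then the calculation gives a reaction energy of -3.0 kcal/mol in electronic energy between the minima at the two ends of the path at M06-2X/def2-TZVP//B3LYP-D3(BJ)/def2-SVP in the gas phase. The remaining single point gives a reaction energy of -1.0 kcal/mol in electronic energy between the minima at the two ends of the path at ωB97M-V/def2-TZVP//B3LYP-D3(BJ)/def2-SVP in the gas phase.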